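The forecaster thought of two partners in one molecule, held together by a short tether. I start from that thought and look at the drawing. The step as drawn is `C/[CH:3]=[CH:4]/COC/[CH:8]=[C:1](\C(F)(F)F)[CH:9]=[CH2:6]>>C[C@H:3]1[CH2:6][CH:9]=[C:1](C(F)(F)F)[C@@H:8]2COC[C@@H:4]21`.

As drawn, from left to right, this step is an intramolecular Diels-Alder reaction.

I read the reactant atom by atom. C6 is a terminal methylene, double-bonded to C9. C9 is joined by a single bond to C1. C1 carries the trifluoromethyl group and is double-bonded to C8. That gives me the diene, running C6, C9, C1, C8. The dienophile is the double bond C3-C4, and C3 carries a methyl group. C4 reaches back to C8 through a methylene, an oxygen and a second methylene.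

Now the bonds. C6-C3 forms. C8-C4 forms. C3-C4 drops to a single bond, C6-C9 drops to a single bond, C1-C8 drops to a single bond, and C9-C1 rises to a double bond. I check that against the product. The drawn product has a five-membered ring holding the oxygen, fused to a six-membered ring.

What would someone expect with only this to go on? The forecaster judged that neither partner was strongly activated. It reasoned that the trifluoromethyl group would drain the diene and that the methyl group would give only weak donation. The forecaster expected a largely thermal barrier, lowered a little by the tether. The forecaster argued that the short tether should hold C8 and C4 close. It reasoned that C8-C4 should be the shorter of the forming bonds. C6-C3 was thought to have a longer reach to a carbon bearing a methyl group. It concluded that the transition state would be central.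

I take my questions in turn: height, then lengths, then bond orders.

Height comes first. What follows is electronic energy at ωB97M-V/def2-TZVP on geometries from B3LYP-D3(BJ)/def2-SVP in the gas phase, with each barrier counted from the minimum at the reactant end of the path, wherever nothing else is named. For this step the calculation arrives at a barrier of 25.4 kcal/mol in electronic energy above the minimum at the reactant end of the path at ωB97M-V/def2-TZVP//B3LYP-D3(BJ)/def2-SVP in the gas phase. The blind forecast of 27.5 kcal/mol for the barrier in electronic energy above the minimum at the reactant end of the path at ωB97M-V/def2-TZVP//B3LYP-D3(BJ)/def2-SVP in the gas phase proved 2.1 kcal/mol too high. The step as a whole ends at a -39.7 kcal/mol reaction energy in electronic energy between the minima at the two ends of the path at ωB97M-V/def2-TZVP//B3LYP-D3(BJ)/def2-SVP in the gas phase. The path has a single stage. The ring fusion at the saddle point is cis.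

Lengths next. I take the bond to the methyl-bearing carbon. The optimised saddle point has a C6-C3 distance of 2.29 Å at the transition state. The forecast of 2.45 Å for C6-C3 proved 0.16 Å too long. Now the bond that closes the oxygen ring. The same structure has a C8-C4 distance of 2.28 Å. The forecast of 2.15 Å for C8-C4 proved 0.13 Å too short, which counts as a hit. C6-C3 at the transition state, 2.29 Å, and C8-C4, 2.28 Å, are about the same. The finished bonds show a C6-C3 distance of 1.54 Å at the product end of the path and a C8-C4 distance of 1.55 Å.

I look at the motion across the saddle point. It comes with a single imaginary frequency of 450i cm-1. C6-C3 makes up 59% of the stretching of the two forming bonds in the imaginary mode, and C8-C4 makes up 41% of the stretching of the two forming bonds in the imaginary mode.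

The last question needs a scale. The bond orders are of Wiberg's kind, in the IAO basis and the charges are IAO charges, at B3LYP-D3(BJ)/def2-SVP. The two new bonds carry a bond order of 0.33 for C6-C3 at the transition state and a bond order of 0.32 for C8-C4. The old framework shows a bond order of 1.32 for C9-C1, a bond order of 1.54 for C6-C9 and a bond order of 1.46 for C1-C8. The dienophile keeps a bond order of 1.51 for C3-C4. At the transition state, C6-C3 and C8-C4 are about equally far along. The saddle point has a synchronicity of 0.98 at the transition state. On average the two forming bonds stand at 33% of their change in bond order at the transition state. The blind forecast that the transition state would be central does not hold: the saddle point is early.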